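Question: what happens in the step `C(c1ccccc1)Oc1cc(C(O)=O)[c:3]c(N(C(C)=O)C[CH:1]=[CH2:4])c1-c1ccccc1>>c1(ccccc1)-c1c2[c:3](c(C(O)=O)cc1OCc1ccccc1)[CH2:4][CH:1]CN2C(=O)C`, and how high is its barrier?

How far apart do C3 and C4 stand at the transition state, and what does reaching that geometry cost?

The step is an attack of an aryl radical on an allyl group that closes a six-membered ring.

In the reactant, C3 is the radical carbon of the substituted benzene ring. One of its ring neighbours bears the nitrogen, and the other bears the carboxylic acid group. That nitrogen also carries an acetyl group and the allyl group, whose double bond joins C1 to the terminal methylene carbon C4. The phenyl group stands next to the nitrogen-bearing ring carbon, with the benzyloxy group beyond it.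

As drawn, one bond forms, C4-C3, and none breaks. C4-C1 falls to a single bond, and the radical centre appears on C1.

What lengths do these two bonds have at the transition state? The optimised structure has C4-C3 at 2.37 Å in the transition structure and a C4-C1 distance of 1.34 Å in the transition state. The double bond of the reactant has C4-C1 measuring 1.32 Å at the reactant end of the path. The product has a C4-C3 distance of 1.52 Å at the product end of the path, beside C4-C1 of length 1.49 Å at the path's end.

How large is the barrier? For the energies, gas-phase electronic energy is meant, measured from the path's first minimum. Both energies and geometries come from OrbMol v2, a neural network potential. The calculation yields a 2.6 kcal/mol barrier. And where does the step finish? The computed figure is a reaction energy of -38.0 kcal/mol, from the first minimum to the last. The path started from a single starting conformer. The potential approximates ωB97M-V in def2-TZVPD.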